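Question: how does the ring `CC1CCON1N` split into `C/C=[N+](\N)[O-]` and `C=C`, where on the path does the transition state lie, and how high is the barrier?

Start with the structure as drawn, `C[CH:3]1[N:7](N)[O:9][CH2:6][CH2:4]1`. The ring has five atoms: C3, N7, O9, C6 and C4. C3 carries a methyl group and is bonded to N7. N7 carries an amino group outside the ring and is bonded to O9. C6 and C4 are the two methylene members, C6 bonded to O9 and C4 bonded to C3. To reach the products, C3-C4 breaks and C6-O9 breaks. C6 and C4 leave as one fragment, and C6-C4 rises to a double bond. C3, N7 and O9 stay as the other fragment, in which C3-N7 rises to a double bond, N7 is drawn with a positive charge and O9 with a negative charge. The five reacting atoms form the ring of the transition state.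

From the structures alone, one would expect both ring bonds to be given up in a single event. The forecaster reasoned that a species with only one bond broken would have no cause to be a minimum, so that the second bond would go without a barrier of its own. The forecaster thought the step costly in energy because two sigma bonds are exchanged for two weaker pi bonds and the remaining fragment is charge-separated, and it reasoned that the methyl and amino groups would help only in part. The forecaster inferred that the transition state should therefore look like the products. The forecaster argued that C3, next to nitrogen and bearing a methyl group, would be well stabilised as its bond opens, and it expected the carbon-carbon ring bond to go ahead of the carbon-oxygen one.

Two conventions come before the numbers: bond orders are Wiberg bond orders in the IAO basis, and energies are given in electronic energy at B3LYP-D3(BJ)/def2-SVP in the gas phase, unless something else is named, and a barrier is counted from the minimum at the reactant end of the path.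

Now follow the path from the reactant end and look at the two ring bonds that open. On the climb, 25% into the stretch of the path in which the bonds change, the electronic energy at B3LYP-D3(BJ)/def2-SVP in the gas phase stands at 27.6 kcal/mol above the minimum at the reactant end of the path; C3-C4 is 1.83 Å long (bond order 0.78), C6-O9 is 1.89 Å long (0.66). The next thing to look for is the top of the path. The calculation gives a 39.0 kcal/mol barrier in electronic energy above the minimum at the reactant end of the path at B3LYP-D3(BJ)/def2-SVP in the gas phase, and beside it a 47.4 kcal/mol barrier in electronic energy above the minimum at the reactant end of the path at ωB97M-V/def2-TZVP//B3LYP-D3(BJ)/def2-SVP in the gas phase. On the height: the blind forecast of 37.0 kcal/mol for the barrier in electronic energy above the minimum at the reactant end of the path at B3LYP-D3(BJ)/def2-SVP in the gas phase came out 2.0 kcal/mol too low, which counts as a hit. On the location of the top, the transition state comes at 51% of the stretch of the path in which the bonds change, and the blind forecast that the transition state would be late holds: judged by how far the bond changes have come, the transition state is late.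

Beyond the top, look at what is left of the two ring bonds near the product end. There, 96% into the stretch of the path in which the bonds change, the electronic energy at B3LYP-D3(BJ)/def2-SVP in the gas phase stands at 30.8 kcal/mol above the minimum at the reactant end of the path; C3-C4 is 2.74 Å long (bond order 0.06), C6-O9 is 2.62 Å long (0.06). On the number of stages: the blind forecast that the path would run in one stage holds: the path has a single stage.

What remains is the sequence of the two breaking bonds. The calculation gives that C3-C4 is half changed at 44% of the stretch of the path in which the bonds change, while C6-O9 is half changed at 39% of that stretch. On the sequence: the blind forecast that C3-C4 would change before C6-O9 along the path stays open: the calculation does not settle it.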